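How high is the barrier for this silyl move, and how much does the number depend on the level of theory?

One bond has to be made and one has to be broken, and the drawn reaction shows which: `C1CCC([C:5](=[O:9])[CH2:4][SiH3:7])C1>>C1CCC([C:5]([O:9][SiH3:7])=[CH2:4])C1`. Si7-O9 forms and Si7-C4 breaks. Let us read the two ends slowly. In the reactant, `[O:9]=[C:5]([CH2:4][SiH3:7])C1CCCC1`, silicon is bonded to the methylene carbon C4, C4 is bonded to C5, and C5 carries O9 as a carbonyl oxygen and also the five-membered ring. In the product, `[CH2:4]=[C:5]([O:9][SiH3:7])C1CCCC1`, silicon is bonded to O9, C5-O9 drops to a single bond and C4-C5 rises to a double bond. The ring stays as drawn. As drawn, from left to right, this step is a 1,3-shift of a silyl group from carbon to oxygen. So silicon moves from one end of the chain C4, C5, O9 to the other.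

Your question has two parts. How high is the saddle point between these two minima, and how does the product minimum stand against the reactant? And what does each number become at another level, on the same structures?

The saddle point and the minima on both sides were optimised at B3LYP-D3(BJ)/def2-SVP, and every other level here is a single point on those structures. The level is B3LYP-D3(BJ)/def2-SVP in the gas phase, the energies are given in electronic energy and a barrier is counted from the minimum at the reactant end of the path, unless something else is named. Between the two minima the calculation gives a barrier of 30.8 kcal/mol in electronic energy above the minimum at the reactant end of the path at B3LYP-D3(BJ)/def2-SVP in the gas phase. The product end of the path comes with a reaction energy of -5.1 kcal/mol in electronic energy between the minima at the two ends of the path at B3LYP-D3(BJ)/def2-SVP in the gas phase.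

Now keep the structures and take B3LYP/6-31G(d). Its single point on the saddle point and the minima comes to a barrier of 29.7 kcal/mol in electronic energy above the minimum at the reactant end of the path at B3LYP/6-31G(d)//B3LYP-D3(BJ)/def2-SVP in the gas phase. For the two ends of the path it gives a reaction energy of -4.0 kcal/mol in electronic energy between the minima at the two ends of the path at B3LYP/6-31G(d)//B3LYP-D3(BJ)/def2-SVP in the gas phase. Going from B3LYP-D3(BJ)/def2-SVP to B3LYP/6-31G(d)//B3LYP-D3(BJ)/def2-SVP, in electronic energy in the gas phase, lowers the barrier, counted from the minimum at the reactant end of the path, by 1.1 kcal/mol.

One level remains, and again the structures stay as they are. Its single points give a barrier of 27.5 kcal/mol in electronic energy above the minimum at the reactant end of the path at M06-2X/def2-TZVP//B3LYP-D3(BJ)/def2-SVP in the gas phase. Between the two ends stands a reaction energy of -10.7 kcal/mol in electronic energy between the minima at the two ends of the path at M06-2X/def2-TZVP//B3LYP-D3(BJ)/def2-SVP in the gas phase. Going from B3LYP-D3(BJ)/def2-SVP to M06-2X/def2-TZVP//B3LYP-D3(BJ)/def2-SVP, in electronic energy in the gas phase, lowers the barrier, counted from the minimum at the reactant end of the path, by 3.3 kcal/mol.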